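The diene `[CH2:8]=[C:1](C)/[CH:9]=[CH:3]/Cl` carries a methyl group on C1 and a chlorine atom on C3. Its four reacting carbons run from the methylene end C8 through C1 and C9 to C3. The second molecule, `[CH2:6]=[CH:5]C(=O)C(F)(F)F`, is an alkene whose carbon C5 is bonded to a carbonyl group, and that carbonyl group bears a trifluoromethyl group. Its other alkene carbon, C6, is a plain methylene end.

Which bonds must change to reach `C[C:1]1=[CH:9][C@H:3](Cl)[CH2:6][C@H:5](C(=O)C(F)(F)F)[CH2:8]1`? C8-C5 forms and C3-C6 forms, so a six-membered carbon ring closes in the product. C8-C1, C9-C3 and C5-C6 each drop to a single bond. C1-C9 rises to a double bond. The chlorine atom and the trifluoroacetyl group end up on two ring carbons that are separated by C6.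

What does the saddle point look like? There the reacting atoms form a ring of six atoms, with the diene s-cis and the approach endo. This saddle point and the minima on both sides of it were optimised at B3LYP-D3(BJ)/def2-SVP in the gas phase. Every other level named below is a single point on those structures.

How are the energies counted? Throughout, barriers are counted from the separated molecules; unless something else is named they are given in electronic energy, in the gas phase, at B3LYP-D3(BJ)/def2-SVP.

What does a change of level do to the barrier of this step? Two other levels are at hand, and the one that keeps the basis set of the geometry comes next. For it the answer is that going from B3LYP-D3(BJ)/def2-SVP to PBE0-D3(BJ)/def2-SVP//B3LYP-D3(BJ)/def2-SVP, in electronic energy in the gas phase, lowers the barrier, counted from the separated molecules, by 1.5 kcal/mol.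

And the remaining level, which differs from the geometry's own in both parts of its name? Here going from B3LYP-D3(BJ)/def2-SVP to ωB97X-D/def2-TZVP//B3LYP-D3(BJ)/def2-SVP, in electronic energy in the gas phase, raises the barrier, counted from the separated molecules, by 9.9 kcal/mol.

How high, then, is the barrier at each of the three levels? Taken in the same order of levels, the barrier in electronic energy above the separated molecules in the gas phase, always with the saddle point and the minima on both sides as optimised at B3LYP-D3(BJ)/def2-SVP, comes to 4.8 kcal/mol at B3LYP-D3(BJ)/def2-SVP, 3.3 kcal/mol at PBE0-D3(BJ)/def2-SVP and 14.7 kcal/mol at ωB97X-D/def2-TZVP.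

What does the ring closure give back? At the geometry's own level the calculation finds a reaction energy in electronic energy between the separate, relaxed molecules of the two sides at B3LYP-D3(BJ)/def2-SVP in the gas phase that comes to -47.0 kcal/mol. The single points at the next level yield a reaction energy in electronic energy between the separate, relaxed molecules of the two sides at PBE0-D3(BJ)/def2-SVP//B3LYP-D3(BJ)/def2-SVP in the gas phase that comes to -56.8 kcal/mol. The remaining level has a reaction energy in electronic energy between the separate, relaxed molecules of the two sides at ωB97X-D/def2-TZVP//B3LYP-D3(BJ)/def2-SVP in the gas phase that comes to -47.0 kcal/mol.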